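A: Which bonds form and break in this step? `CC1=C[C@H](O)[C@]2(CC1=O)[C@H](C)C[C:1](=[O:4])[C@H]2C(C)C.[RuH:5]<-1<-2<-3<-4<-5<-6([N](S(=O)(C)=O)CC[NH2:6]6)<-[cH]6[cH]5[c]1(C(C)C)[cH]2[cH]3[c]64C>>CC1=C[C@H](O)[C@]2(CC1=O)[C@H](C)C[C@H:1]([OH:4])[C@H]2C(C)C.[Ru:5]<-1<-2<-3<-4<-56(<-[c]7(C)[cH]1[cH]5[c]2(C(C)C)[cH]4[cH]37)[NH:6]CC[N]6S(=O)(C)=O`

B: As the drawing has it, C1-H5 and O4-H6 form while Ru5-H5 and N6-H6 break.

A: The step is a transfer of two hydrogens, one from ruthenium and one from nitrogen, to a carbonyl group.

B: In the starting complex Ru5 carries cymene and a mesylated ethylenediamine. Arrows mark atoms through which ligands lend electrons to the metal, and arrows from neighbouring carbons stand together for one side-on hold. N6 is the amine nitrogen of the diamine, and the sulfonyl group sits on the other nitrogen.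

A: The carbonyl carbon C1 lies in a cyclopentanone ring, next to a ring carbon with an isopropyl group. That ring shares a spiro carbon with a cyclohexenone ring carrying a hydroxyl group. Both geometries and energies rest on a neural network potential named OrbMol v2.

B: How do the partners lie?

A: At the start and at the end the two molecules lie together as one complex.

B: The forecaster had the structures, the type of step, the method and a remark on the start, but no number. The forecaster judged the metal hydride a good hydride donor and took the nitrogen proton to be made more acidic by the sulfonyl-bearing amide arm. It expected a concerted but uneven outer-sphere transfer, with H5 moving first, H6 lagging and the ketone staying off the metal. It pictured the saddle point as a nearly formed alkoxide, held by a strong hydrogen bond to the nitrogen proton. It reasoned that a hydrogen bond between O4 and H6 already held the starting complex together, and mistakenly took this to make the barrier lower than one counted from separated partners, when in electronic energy a bound start makes the barrier higher. It then raised that barrier a little, judging that the crowded surroundings of C1, beside the isopropyl-bearing centre and near the spiro centre, hindered the hydride's approach and limited contact between the arene and the substrate. It weighed the new carbon-hydrogen and oxygen-hydrogen bonds and the support of sulfonyl and arene for the amido metal against the lost carbonyl pi bond and metal hydride, added strain at a tetrahedral C1 and a weaker final contact, and expected a slightly uphill step. It also expected C1-H5 to be moderately long and Ru5-H5 to be stretched only modestly.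

A: What did the calculation find at the saddle point?

B: C1-H5 stands at 1.34 Å at the transition state, and O4-H6 is 1.54 Å at the saddle point. Ru5-H5 is 1.85 Å in the transition structure, and N6-H6 is 1.07 Å in the transition state. At the transition state O4-C1 reads 1.29 Å, and Ru5-N6 reads 2.11 Å at the transition state. At the transition state the angle Ru5-H5-C1 comes to 144°, and the angle N6-H6-O4 is 160° at the transition state.

A: How did the forecast do on the two lengths at the metal's hydrogen?

B: For C1-H5 at the saddle point the forecast stood at 1.55 Å, 0.21 Å too long, and the forecast of 1.75 Å for Ru5-H5 at the saddle was 0.10 Å too short.

A: And the energies?

B: OrbMol v2 imitates ωB97M-V/def2-TZVPD, and a small network trained at this level on like steps corrected the electronic energies.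

A: Counted from what?

B: Barriers are counted from the starting form, as gas-phase electronic energy. The step takes a climb of 25.4 kcal/mol to the saddle point. Just one starting arrangement and conformer of the partners was followed.

A: Where does it finish?

B: The step ends 9.0 kcal/mol above its start, and that leaves a return barrier of 16.4 kcal/mol.

A: What was the verdict on the forecast energies?

B: On the barrier the forecaster said 10.0 kcal/mol, which is 15.4 kcal/mol too low. The forecast of 3.0 kcal/mol for the end minus the start was 6.0 kcal/mol too low.

A: What stays open?

B: The path runs through to the alcohol, and it is less sure that no ion pair, with the hydride alone moved, lies on the way behind a saddle point of its own. Zero-point energy is left out of the electronic energies, and a hydrogen moves in this step. Bond lengths at the start and the end are left out, as too few were checked.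

A: This is a single step of the cycle, from a complex taken as already formed.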